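Take a look at the board, everyone: `N[CH:1]([O:4][CH2:2][CH3:7])[NH2:5]>>[H]/[N:5]=[CH:1]/N.[O:4]=[CH2:2].[CH4:7]`.

The forecaster pictured a ring of six atoms that would run from H5 on N5 through C1, O4 and C2 to C7. Count them with me on the drawing. C1 carries two nitrogens and O4, O4 is joined to C2, and C7 is the methyl end of the ethyl group. One bond forms, C7-H5. Three break: N5-H5, C1-O4 and C2-C7. C1-N5 and C2-O4 each rise to a double bond, and three separate molecules stand on the right.

What would such a step cost? The forecaster reasoned that a saturated methyl carbon would have no orbital inclined to receive a proton. It reasoned that the hydrogen transfer would therefore carry anionic character on C7. The forecaster argued that C2-C7 would be a strong sigma bond with no polarization to help it leave. Some help was expected at C1. The forecaster thought that the second amino group on C1 would push electron density into the forming carbon-nitrogen double bond and ease the departure of O4. The forecaster concluded that the barrier would exceed those of comparable steps with an oxygen acceptor.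

And the geometry? The forecaster expected N5-H5 to be clearly stretched at the saddle point and C7-H5 to be still long. It reasoned that the heavy-atom bonds would be partly broken. The forecaster judged that the geometric changes would spread evenly between the two ends of the path, and it concluded that the transition state would be central.

So you have four things to check: one barrier, two distances to hydrogen and the position of the saddle point on the path.

Now to the calculation, and to the ground rules for its energies: barriers are counted from the minimum at the reactant end of the path; unless something else is named they are given in electronic energy, in the gas phase, at ωB97M-V/def2-TZVP//B3LYP-D3(BJ)/def2-SVP. How high is the climb? The barrier in electronic energy above the minimum at the reactant end of the path in the gas phase, always with the saddle point and the minima on both sides as optimised at B3LYP-D3(BJ)/def2-SVP, comes to 63.1 kcal/mol at B3LYP-D3(BJ)/def2-SVP, 71.9 kcal/mol at M06-2X/def2-TZVP and 70.4 kcal/mol at ωB97M-V/def2-TZVP. The blind forecast of 58.0 kcal/mol for the barrier in electronic energy above the minimum at the reactant end of the path at ωB97M-V/def2-TZVP//B3LYP-D3(BJ)/def2-SVP in the gas phase was 12.4 kcal/mol too low. For the whole step, the calculation has a 16.5 kcal/mol reaction energy in electronic energy between the minima at the two ends of the path at ωB97M-V/def2-TZVP//B3LYP-D3(BJ)/def2-SVP in the gas phase.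

What does the saddle point itself look like? The optimised structure has a single imaginary frequency of 481i cm-1. Which bonds move in that mode? C7-H5 makes up 48% of the stretching of the four forming and breaking bonds in the imaginary mode, and C2-C7 makes up 24% of the stretching of the four forming and breaking bonds in the imaginary mode. N5-H5 makes up 21% of the stretching of the four forming and breaking bonds in the imaginary mode, and C1-O4 makes up 8% of the stretching of the four forming and breaking bonds in the imaginary mode.

Now follow the hydrogen on its way from nitrogen to carbon. On the nitrogen side you find an N5-H5 distance of 1.02 Å at the reactant end of the path, and then an N5-H5 distance of 1.11 Å at the transition state. The forecast of 1.28 Å for N5-H5 was 0.17 Å too long. On the carbon side, the finished bond has a C7-H5 distance of 1.10 Å at the product end of the path, against a C7-H5 distance of 1.64 Å at the transition state. The forecast of 1.50 Å for C7-H5 was 0.14 Å too short.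

Now turn to the heavy atoms, where C1-O4 and C2-C7 break. At the aminal carbon you go from a C1-O4 distance of 1.45 Å at the reactant end of the path to a C1-O4 distance of 2.29 Å at the transition state. Along the ethyl group you go from a C2-C7 distance of 1.52 Å at the reactant end of the path to a C2-C7 distance of 2.28 Å at the transition state.

Bonding can be counted as well as distance, and bond orders are Wiberg bond orders in the IAO basis and charges are IAO charges, at B3LYP-D3(BJ)/def2-SVP. The bonds to the migrating hydrogen carry a bond order of 0.21 for C7-H5 at the transition state and a bond order of 0.67 for N5-H5. Among the heavy-atom bonds that break, the bond order of C1-O4 at the transition state, 0.12, is smaller than that of C2-C7, 0.40. The two bonds heading for double-bond character show a bond order of 1.45 for C1-N5 at the transition state and a bond order of 1.59 for C2-O4.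

How do the changes line up along the path? The path runs in one stage. Along the path C7-H5 lags behind C1-O4, and along the path C1-O4 changes before N5-H5. Along the path N5-H5 and C7-H5 change together. Along the path C2-C7 lags behind C1-O4, and along the path C7-H5 lags behind C2-C7.

How far has each bond come by the saddle point? C7-H5 has covered 23% of the way to its product bond order at the transition state, and N5-H5 has covered 29% of the way to its product bond order. C1-O4 has covered 86% of the way to its product bond order, and C2-C7 has covered 61% of the way to its product bond order. The four forming and breaking bonds have made 49% of their change in bond order on average. The blind forecast that the transition state would be central holds: this is a central transition state.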